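Notes on this step, for later. The forecaster could see the structures, the bonds that change, the level and the medium, and it could see nothing of the calculation: no energy, no length, no bond order.

As drawn, the step is `[H]/N=N\[N:4]=[CH2:5].C[CH:9](C)[CH2:6][NH2:1]>>[H]/N=N\[NH:4][CH2:5][CH:9](C)C.[NH:1]=[CH2:6]`. Partner A is `C[CH:9](C)[CH2:6][NH2:1]`, which bears N1, C6, H1 and C9, and partner B is `[H]/N=N\[N:4]=[CH2:5]`, which bears N4 and C5. Partner A is a primary amine: N1 sits on C6, C6 sits on C9, and C9 carries two methyl groups. H1 is one of the hydrogens on N1. Partner B is a chain of three nitrogens ending in a methylene carbon, C5, double-bonded to N4. The two nitrogens beyond N4 appear nowhere in the list of changing bonds.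

Two bonds must form, C9-C5 and H1-N4, and two must break, C9-C6 and N1-H1. C6-N1 rises to a double bond and C5-N4 drops to a single bond. On the product side, C9 with its two methyl groups now hangs on C5 in `[H]/N=N\[NH:4][CH2:5][CH:9](C)C`, and C6 and N1 leave as `[CH2:6]=[NH:1]`. At the transition state the reacting atoms form a ring of six atoms: C9, C6, N1, H1, N4 and C5.

The forecaster pictured C9 moving from C6 to C5 while H1 moved from N1 to N4. The forecaster reasoned that a carbon-carbon bond had to be broken and remade in one motion. It reasoned that an alkyl shift would cost more than a hydrogen shift because the migrating carbon was large and directional in its bonding. The forecaster thought that the two methyl groups on C9 would offset a part of that cost. The forecaster concluded that the carbon shift would set the height of the barrier. The hydrogen transfer was thought to be the easy part. The forecaster expected a central transition state. It expected C9-C6 to be stretched there and N1-H1 to be only partly extended.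

Now the calculation. Unless something else is named, an energy here is an electronic energy at M06-2X/def2-TZVP on geometries from B3LYP-D3(BJ)/def2-SVP in the gas phase, and a barrier is counted from the separated molecules. For bonds and atoms, by bond order is meant the Wiberg bond order in the IAO basis, by charge the IAO charge, at B3LYP-D3(BJ)/def2-SVP. The step as a whole comes with a reaction energy of 0.2 kcal/mol in electronic energy between the separate, relaxed molecules of the two sides at M06-2X/def2-TZVP//B3LYP-D3(BJ)/def2-SVP in the gas phase. The level that built the geometries gives a barrier in electronic energy above the separated molecules at B3LYP-D3(BJ)/def2-SVP in the gas phase that comes to 63.5 kcal/mol. Split by partner, the 84.8 kcal/mol of electronic energy to distort partner A, the 13.3 kcal/mol of electronic energy to distort partner B and the electronic interaction energy of -34.6 kcal/mol between them add up to the barrier of 63.5 kcal/mol in electronic energy above the separated molecules at B3LYP-D3(BJ)/def2-SVP in the gas phase. The figure to keep in mind for this step is a barrier in electronic energy above the separated molecules at M06-2X/def2-TZVP//B3LYP-D3(BJ)/def2-SVP in the gas phase that comes to 74.3 kcal/mol. The blind forecast of 55.0 kcal/mol for the barrier in electronic energy above the separated molecules at M06-2X/def2-TZVP//B3LYP-D3(BJ)/def2-SVP in the gas phase came out 19.3 kcal/mol too low.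

On to the saddle point itself, which has a single imaginary frequency of 490i cm-1. As for what moves in it, H1-N4 makes up 53% of the stretching of the four forming and breaking bonds in the imaginary mode, and C9-C6 makes up 17% of the stretching of the four forming and breaking bonds in the imaginary mode.

Lengths next, with the carbon-carbon bond that breaks. The path opens with C9-C6 measuring 1.54 Å at the reactant end of the path, and the saddle point has C9-C6 measuring 2.48 Å at the transition state. The forecast of 2.10 Å for C9-C6 came out 0.38 Å too short. The other breaking bond opens with N1-H1 measuring 1.02 Å at the reactant end of the path, and the saddle point shows N1-H1 measuring 1.09 Å at the transition state. The forecast of 1.30 Å for N1-H1 came out 0.21 Å too long. The forming bonds at the saddle point show C9-C5 measuring 2.15 Å and H1-N4 measuring 1.61 Å. Their final values are C9-C5 measuring 1.54 Å at the product end of the path and H1-N4 measuring 1.03 Å.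

Charge gets a line too: partner A has given up 0.35 e of charge at the transition state, and partner B has taken up 0.35 e of charge at the transition state.

Bond orders next. For the two breaking bonds, the bond order of N1-H1 at the transition state, 0.68, is larger than that of C9-C6, 0.24. For the two forming bonds, the bond order of H1-N4 at the transition state, 0.21, is smaller than that of C9-C5, 0.50. The remaining two bonds of the list show a C6-N1 bond order of 1.60 at the transition state and a C5-N4 bond order of 1.37.

Progress, bond by bond, is the last thing to note down. C9-C6 has covered 76% of the way to its product bond order, and C9-C5 has covered 51% of the way to its product bond order. On the hydrogen's side, N1-H1 has covered 26% of the way to its product bond order, and H1-N4 has covered 23% of the way to its product bond order. Along the path C9-C6 changes before N1-H1, and along the path N1-H1 and H1-N4 change together. On average the four forming and breaking bonds stand at 44% of their change in bond order at the transition state. The blind forecast that the transition state would be central holds: the transition state is central.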